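The forecaster could see two drawn structures, the list of bonds that change, and the name of the method; no geometry, no energy and no bond order was available to it. The reactant is `C[C:7](=O)[C:4](C)=[C:8]=[C:1]=O`. Its acetyl carbon C7 is bonded to C4, which also carries a methyl group. C4 opens a chain of cumulated double bonds that runs through C8 to C1, and C1 ends the chain with a double bond to oxygen. The product is `C[C:7](=O)[C:1](=O)[C:8]#[C:4]C`. There C7 is bonded to C1, the two carbonyl carbons stand next to each other, and C8 and C4 share a triple bond. Between the two drawings C1-C7 forms and C7-C4 breaks. The acetyl group therefore moves from one end of the three-carbon chain to the other, and the reacting atoms C7, C4, C8 and C1 close a ring of four atoms at the transition state.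

The forecaster reasoned that C1 would be strongly electrophilic and that the lone pairs of the acetyl oxygen would help the new bond along. It reasoned that the acetyl carbonyl could take up electron density through its oxygen while the old bond loosened, so that the shift should escape the penalty of a forbidden carbon migration. The barrier was expected to come out accordingly. The forecaster assumed that trading the cumulene for an alkyne and a diketone would release considerable energy. From that assumption it concluded that the transition state should be early, that the breaking bond would be only somewhat stretched there, and that the forming contact would still be long.

The optimised saddle point is examined through its two changing bonds. For the forming bond the calculation gives a C1-C7 distance of 1.78 Å at the transition state, against a C1-C7 distance of 1.55 Å at the product end of the path. The blind forecast of 2.10 Å for C1-C7 at the transition state was 0.32 Å too long. The breaking bond starts from a C7-C4 distance of 1.52 Å at the reactant end of the path and reaches a C7-C4 distance of 1.84 Å at the transition state. On this bond, the forecast of 1.72 Å for C7-C4 was 0.12 Å too short, which counts as a hit.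

How far the bonding has changed is a matter of bond orders, and here by bond order is meant the Wiberg bond order in the IAO basis, by charge the IAO charge, at B3LYP-D3(BJ)/def2-SVP. The saddle point has C1-C7 with a bond order of 0.52 at the transition state and C7-C4 with a bond order of 0.50. The chain itself shows C8-C4 with a bond order of 2.00 and C1-C8 with a bond order of 1.17. Expressed as progress, the two forming and breaking bonds have made 53% of their change in bond order on average. The same analysis yields a synchronicity of 0.93 at the transition state, and along the path the bonds change in one stage. As to the position of the saddle point, the blind forecast that the transition state would be early does not hold: the saddle point is central.

The energies come next, and for them barriers are counted from the minimum at the reactant end of the path; unless something else is named they are given in electronic energy, in the gas phase, at ωB97M-V/def2-TZVP//B3LYP-D3(BJ)/def2-SVP. The two ends of the path are separated by a 1.6 kcal/mol reaction energy in electronic energy between the minima at the two ends of the path at ωB97M-V/def2-TZVP//B3LYP-D3(BJ)/def2-SVP in the gas phase. At this level the two ends lie close in energy, so the forecaster's assumption of a considerable release of energy does not hold. The climb to the four-atom ring is found as a barrier in electronic energy above the minimum at the reactant end of the path at ωB97M-V/def2-TZVP//B3LYP-D3(BJ)/def2-SVP in the gas phase that comes to 64.2 kcal/mol. The blind forecast of 28.0 kcal/mol for the barrier in electronic energy above the minimum at the reactant end of the path at ωB97M-V/def2-TZVP//B3LYP-D3(BJ)/def2-SVP in the gas phase was 36.2 kcal/mol too low.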